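`CCC(=O)c1ccc(-[c:9]2[n:8][s:2][c:4](=O)[o:7]2)cc1`

C9-O7 and S2-C4 are the two bonds to break in `CCC(=O)c1ccc(-[c:9]2[n:8][s:2][c:4](=O)[o:7]2)cc1>>CCC(=O)c1ccc([C:9]#[N+:8][S-:2])cc1.O=[C:4]=[O:7]`. The step drawn here, read from left to right, is a loss of carbon dioxide from a 1,3,4-oxathiazol-2-one to a nitrile sulfide.

What does the reactant look like? It has a five-membered ring. Walk round that ring and you pass C9, N8, S2, C4 and O7, and O7 is joined to C9 again. What sits on C4? A carbonyl oxygen outside the ring, so C4 is bonded to S2, to O7 and to that oxygen. What sits on C9? A benzene ring, and at the para position of that benzene ring stands a propanoyl group, a ketone carbonyl with an ethyl chain. And on N8 and S2? Neither atom carries a substituent: each has its two neighbours in the ring and nothing else.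

Now take the ring apart. C9-O7 breaks, and O7 parts from the carbon that bears the benzene ring. S2-C4 breaks, and the sulfur parts from the carbonyl carbon. Does a new bond form between atoms that were apart? No: the ring opens at two places and gives two molecules. One is carbon dioxide, `O=[C:4]=[O:7]`, in which C4-O7 rises to a double bond, and C4 now bears two doubly bonded oxygens. The other is `CCC(=O)c1ccc([C:9]#[N+:8][S-:2])cc1`, in which C9-N8 is drawn as a triple bond, N8 bears a positive formal charge and S2, now at the end of the chain, bears a negative one. The ketone is drawn the same on both sides of the arrow.

Gas phase, electronic energies, barriers from the reactant at its lowest located minimum; the geometries come from B3LYP-D3(BJ)/def2-SVP. +1.2 kcal/mol: by so much this step's barrier moves from M06-2X/def2-TZVP, 41.2 kcal/mol, to ωB97M-V/def2-TZVP, 42.4 kcal/mol. Its class, 170 steps computed alike, has a median of +1.1 kcal/mol for that change, with eight of ten from +0.7 kcal/mol to +1.2 kcal/mol: this step lies at the upper edge of that span. The barrier at M06-2X/def2-TZVP with the class's median added came within 0.4 kcal/mol of the barrier at ωB97M-V/def2-TZVP in eight of ten or more of these steps: allow for as much on a next step of the class. For this step too the sum came within the allowance: 42.3 kcal/mol, 0.1 kcal/mol from its barrier at ωB97M-V/def2-TZVP; with nothing added the two barriers lie 1.2 kcal/mol apart; this step is itself among the 170 steps counted.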